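Question: what changes, bond by bond, in the step `C1CC1[NH2+:3][BH3-:1].Fc1cc(F)cc([CH:9]=[O:6])c1>>C1CC1[NH:3][BH2:1].Fc1cc(F)cc([CH2:9][OH:6])c1`, and how high is its barrier?

On the left, N3 carries a cyclopropyl group, the hydrogen H3 and the boron atom B1, and B1 carries three hydrogens, one of them H1. N3 is drawn with a formal positive charge and B1 with a formal negative charge. C9 is the carbonyl carbon, doubly bonded to O6, and it stands on a benzene ring with two fluorine atoms. The step drawn here, read from left to right, is a transfer of two hydrogens from an amine borane to a carbonyl group. Partner A is `[BH3-:1][NH2+:3]C1CC1`, which bears B1, H3, N3 and H1, and partner B is `[O:6]=[CH:9]c1cc(F)cc(F)c1`, which bears O6 and C9. Two bonds form, H3-O6 and H1-C9, and two break, H3-N3 and B1-H1, while C9-O6 drops to a single bond. H3 moves from N3 to O6, and H1 moves from B1 to C9.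

Do these changes happen in one stage or in several? Along the path the bonds change in one stage, and along the path H3-O6 and H3-N3 change together. The transition state, with a single imaginary frequency of 729i cm-1, has 1.38 Å for H3-O6 and 1.39 Å for H1-C9 and 1.14 Å for H3-N3 and 1.38 Å for B1-H1 at the transition state. On the breaking side, the path starts from an H3-N3 distance of 1.03 Å at the reactant end of the path and a B1-H1 distance of 1.23 Å. On the forming side, it ends at an H3-O6 distance of 0.97 Å at the product end of the path and an H1-C9 distance of 1.11 Å.

How far has each bond come at the transition state? Here, bond orders are Wiberg bond orders in the IAO basis and charges are IAO charges, at B3LYP-D3(BJ)/def2-SVP. For H3, H3-O6 has made 28% of its change in bond order at the transition state, and H3-N3 has made 27% of its change in bond order. For H1, H1-C9 has made 46% of its change in bond order, and B1-H1 has made 49% of its change in bond order. The two hydrogens can now be set side by side: at the transition state, H1-C9 is further along than H3-O6. The four forming and breaking bonds have made 37% of their change in bond order on average at the transition state, and the structure has a synchronicity of 0.82 at the transition state. Where on the path does this point lie? This is an early transition state. What of C9-O6 and B1-N3, the two bonds between heavy atoms that stay in place? The optimised structure has a bond order of 1.37 for C9-O6 at the transition state and a bond order of 0.90 for B1-N3.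

Which pairing of frontier orbitals lies closer in energy, and which partner gives up charge? The gap from the HOMO of partner B to the LUMO of partner A at B3LYP-D3(BJ)/def2-SVP, 8.1 eV, is larger than the gap from the HOMO of partner A to the LUMO of partner B at B3LYP-D3(BJ)/def2-SVP, 4.9 eV. In the calculation, partner A has given up 0.30 e of charge at the transition state, and partner B has taken up 0.30 e of charge at the transition state. The carbonyl oxygen appears as O6 with a charge of -0.40 e at the reactant end of the path and as O6 with a charge of -0.55 e at the transition state. The boron atom appears as B1 with a charge of -0.36 e at the reactant end of the path and as B1 with a charge of -0.16 e at the transition state.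

How high is the climb to this point, and where does the step end? For the energies, unless the sentence names something else, read every energy as electronic energy at ωB97M-V/def2-TZVP on geometries from B3LYP-D3(BJ)/def2-SVP in the gas phase and every barrier as measured from the separated molecules. The calculation gives the step a 4.5 kcal/mol barrier in electronic energy above the separated molecules at ωB97M-V/def2-TZVP//B3LYP-D3(BJ)/def2-SVP in the gas phase. The step ends with a reaction energy of -21.1 kcal/mol in electronic energy between the separate, relaxed molecules of the two sides at ωB97M-V/def2-TZVP//B3LYP-D3(BJ)/def2-SVP in the gas phase.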